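`CC(C)O[C:8](=[O:5])[CH:1]=[C:7]=[O:10].CO[C:9]#[CH:2]>>CO[c:9]1[o:5][c:8](OC(C)C)[cH:1][c:7](=[O:10])[cH:2]1`

As drawn, from left to right, this step is a [4+2] cycloaddition of an alpha-oxoketene with an alkyne to a 4H-pyran-4-one.

Two bonds have to be made, O5-C9 and C7-C2, and no bond breaks outright. The ketene `CC(C)O[C:8](=[O:5])[CH:1]=[C:7]=[O:10]` is an isopropyl ester: its carbonyl carbon C8 carries O5 as a double-bonded oxygen, holds the isopropoxy group and is joined by a single bond to C1. C1 bears one hydrogen and is double-bonded to the ketene carbon C7, which has O10 as its own double-bonded oxygen. The alkyne `[CH:2]#[C:9]OC` has a methoxy group on C9 and one hydrogen on C2, the two carbons sharing the triple bond. O5 bonds to the methoxy-bearing C9, and C7 bonds to the hydrogen-bearing C2. This closes a six-membered ring of O5, C8, C1, C7, C2 and C9, the ring of `CO[c:9]1[cH:2][c:7](=[O:10])[cH:1][c:8](OC(C)C)[o:5]1`. Within it, O5-C8 drops to a single bond, C8-C1 rises to a double bond, C1-C7 drops to a single bond, and C9-C2 drops to a double bond.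

No structure was relaxed in a solvent model: each such model acts on the gas-phase geometries as they are; every barrier here is an electronic energy at B3LYP-D3(BJ)/def2-SVP; a barrier is counted from the separated molecules. The barrier of this step is 4.3 kcal/mol in the gas phase, 6.0 kcal/mol in a conductor-like polarizable continuum model of acetonitrile; the shift with the change of medium is +1.7 kcal/mol. Across the 277 steps counted in this class, the barrier shifts by a median of +2.6 kcal/mol, in eight of ten steps by +1.4 kcal/mol to +3.3 kcal/mol; this step, itself counted, lies within that span. With a further step of the class in view, the class's rule gives that step's barrier in the conductor-like model of acetonitrile as the one in the gas phase plus 2.6 kcal/mol, the margin being 1.2 kcal/mol, the farthest that the span runs from its median; the margin tells how well the one medium's barrier can stand in for the other's, nothing on the continuum model's accuracy. For the step at hand, 4.3 kcal/mol plus 2.6 kcal/mol gives 6.9 kcal/mol; the calculation in the conductor-like model of acetonitrile gives 6.0 kcal/mol; the gap, 0.9 kcal/mol, lies inside the margin; with nothing added the gap would be 1.7 kcal/mol. On the same geometries the more reliable ωB97M-V/def2-TZVP gives this step a gas-phase barrier of 11.3 kcal/mol.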